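Through which bond changes does `C=[C:1](C[CH:6]=[C:9](N)N)[CH2:2]O>>C=[C:1]1C[CH:6]1[C:9](N)(N)[CH2:2]O` proceed, and what barrier does the step have?

The ring in which the bonds change has four atoms: C1, C2, C9 and C6. Reading the two structures around it, C2-C1 breaks, C2-C9 forms, C1-C6 forms, and C9-C6 drops to a single bond. Carbon C2 thus shifts from C1 to C9 and takes its hydroxyl group along. C9 bears two amino groups, and these stay on it in the product. C1 keeps its terminal double bond. C1 and C6 are joined through a methylene group in the reactant, and the new bond between them gives the product a three-membered ring.

Does a single saddle point carry all of these changes? Along the path the bonds change in one stage, and the transition state has a single imaginary frequency of 427i cm-1. How long are the three bonds there? The saddle point shows lengths of 2.48 Å for C2-C9 and 1.49 Å for C1-C6 and 2.10 Å for C2-C1 at the transition state. The ends of the path have a C2-C1 distance of 1.51 Å at the reactant end of the path, a C1-C6 distance of 1.47 Å at the product end of the path and a C2-C9 distance of 1.55 Å.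

How far has each bond come? By bond order is meant the Wiberg bond order in the IAO basis, by charge the IAO charge, at B3LYP-D3(BJ)/def2-SVP. On that measure, C1-C6 has covered 92% of the way to its product bond order at the transition state, C2-C1 has covered 58% of the way to its product bond order, and C2-C9 has covered 22% of the way to its product bond order. In sequence, along the path C2-C9 lags behind C1-C6, and along the path C2-C1 lags behind C1-C6. Where between reactant and product does the transition state lie? The saddle point is central, and the three forming and breaking bonds have made 58% of their change in bond order on average at the transition state.

Which bonds carry the motion through the saddle point? C2-C1 makes up 71% of the stretching of the three forming and breaking bonds in the imaginary mode, and C2-C9 makes up 28% of the stretching of the three forming and breaking bonds in the imaginary mode.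

What charge does the migrating carbon carry on its way? The calculation places -0.04 e on C2 at the reactant end of the path and -0.22 e on C2 at the transition state. The atom C6 has -0.31 e on C6 at the reactant end of the path and -0.16 e on C6 at the transition state.

How high is the climb to this saddle point? What follows is electronic energy at M06-2X/def2-TZVP on geometries from B3LYP-D3(BJ)/def2-SVP in the gas phase wherever nothing else is named, with each barrier counted from the minimum at the reactant end of the path. The step has a barrier of 99.8 kcal/mol in electronic energy above the minimum at the reactant end of the path at M06-2X/def2-TZVP//B3LYP-D3(BJ)/def2-SVP in the gas phase. Where does the step end? It ends with a reaction energy in electronic energy between the minima at the two ends of the path at M06-2X/def2-TZVP//B3LYP-D3(BJ)/def2-SVP in the gas phase that comes to 27.2 kcal/mol.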